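A: The forecaster had the drawn structures, the list of bonds that change, the level and the medium. It had no number from the calculation, and so no energy, no length and no charge. The step it saw was `CC(C)[C:9](=[O:4])[N:8](C)[SiH3:7]>>CC(C)/[C:9]([O:4][SiH3:7])=[N:8]\C`.

B: What can be read off that drawing?

A: On the left, Si7 is bonded to N8, N8 also carries a methyl group, and C9 carries the isopropyl group and a double bond to O4. On the right, Si7 is bonded to O4. The Si7-O4 bond forms and the Si7-N8 bond breaks, while N8-C9 rises to a double bond and C9-O4 drops to a single bond. The step drawn here, read from left to right, is a 1,3-shift of a silyl group from nitrogen to oxygen.

B: How did the forecaster picture silicon on its way across?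

A: The forecaster reasoned that silicon would readily expand its coordination. The forecaster pictured a five-coordinate silicon at the transition state. It mistakenly pictured the departing nitrogen and the arriving oxygen in the two apical positions of a trigonal bipyramid, with the three hydrogens in the equatorial plane, an impossible arrangement since N8 and O4 are both bonded to C9 and must lie on the same side of silicon.

B: And the height of the barrier?

A: The forecaster thought that this arrangement should hold the barrier down. It reasoned that the oxygen lone pairs should already point roughly where silicon would go. It judged that the small silyl group should add little to the barrier.

B: Where should the transition state lie?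

A: The forecaster reasoned that the strong silicon-oxygen bond of the product should leave the two ends of the step close in energy. The transition state should then sit roughly midway. Both partial bonds should be stretched by comparable fractions over their normal lengths. The silicon-nitrogen distance was thought to be slightly the longer of the two.

B: Now to the calculation. What kind of path does it find?

A: The path runs in one stage, through a saddle point with a single imaginary frequency of 273i cm-1.

B: How long is the bond that breaks?

A: The optimised structures give Si7-N8 at 1.79 Å at the reactant end of the path and Si7-N8 at 2.02 Å at the transition state. The forecast of 2.10 Å for Si7-N8 came out 0.08 Å too long, which counts as a hit.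

B: And the bond that forms?

A: On the oxygen side the calculation has Si7-O4 at 1.71 Å at the product end of the path and Si7-O4 at 1.92 Å at the transition state. The forecast of 2.05 Å for Si7-O4 came out 0.13 Å too long, which counts as a hit.

B: What do the bonds and the charges look like at the saddle point?

A: The charges are IAO charges and the bond orders are of Wiberg's kind, in the IAO basis, at B3LYP-D3(BJ)/def2-SVP. Silicon shows Si7-O4 with a bond order of 0.46 at the transition state and Si7-N8 with a bond order of 0.47. C9 shows N8-C9 with a bond order of 1.55 and C9-O4 with a bond order of 1.28. Among the charges stand O4 with a charge of -0.49 e at the reactant end of the path and O4 with a charge of -0.54 e at the transition state. Beside them stand N8 with a charge of -0.43 e at the reactant end of the path and N8 with a charge of -0.35 e at the transition state.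

B: How far have the two bonds to silicon come by then?

A: Si7-O4 has made 59% of its change in bond order, and Si7-N8 has made 46% of its change in bond order. The two forming and breaking bonds have made 53% of their change in bond order on average. The blind forecast that the transition state would be central holds: the transition state is central.

B: How high is the climb, then?

A: The level is ωB97M-V/def2-TZVP//B3LYP-D3(BJ)/def2-SVP in the gas phase and the energies are given in free energy (low modes after Grimme, 1 M), unless something else is named; a barrier is counted from the minimum at the reactant end of the path. The step comes with a 3.3 kcal/mol reaction energy in free energy (low modes after Grimme, 1 M) between the minima at the two ends of the path at ωB97M-V/def2-TZVP//B3LYP-D3(BJ)/def2-SVP in the gas phase.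

B: Does a continuum medium shift the barrier?

A: Going from the gas phase to the SMD (solvation model based on density) continuum model of acetonitrile at B3LYP-D3(BJ)/def2-SVP, in electronic energy, moves the barrier, counted from the minimum at the reactant end of the path, by 0.4 kcal/mol, which counts as about the same. Going from the gas phase to the SMD (solvation model based on density) continuum model of toluene at B3LYP-D3(BJ)/def2-SVP, in electronic energy, moves the barrier, counted from the minimum at the reactant end of the path, by 0.2 kcal/mol, which counts as about the same.

B: And the barrier itself?

A: The barrier in free energy (low modes after Grimme, 1 M) above the minimum at the reactant end of the path in the gas phase, always with the saddle point and the minima on both sides as optimised at B3LYP-D3(BJ)/def2-SVP, comes to 12.5 kcal/mol at B3LYP-D3(BJ)/def2-SVP, 11.7 kcal/mol at B3LYP-D3(BJ)/def2-TZVP, 13.9 kcal/mol at M06-2X/6-311+G(d,p), 9.7 kcal/mol at PBE0-D3(BJ)/def2-TZVP and 10.3 kcal/mol at ωB97M-V/def2-TZVP. The blind forecast of 24.0 kcal/mol for the barrier in free energy (low modes after Grimme, 1 M) above the minimum at the reactant end of the path at ωB97M-V/def2-TZVP//B3LYP-D3(BJ)/def2-SVP in the gas phase came out 13.7 kcal/mol too high.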